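What can be read off the drawing before any number is asked for? The reactant `C=[C:5]([N:8](C)[CH2:2][NH2:6])[CH3:1]` holds a methylene carbon, C2, between two nitrogens: the primary amino nitrogen N6 and the tertiary nitrogen N8, which also bears a methyl group. N8 sits on C5, an olefinic carbon that carries a terminal methylene group and the methyl carbon C1. H6 is one of the hydrogens on N6.

Which bonds does each channel change? In channel 2, written `C=[C:5]([N:8](C)[CH2:2][NH2:6])[CH3:1]>>[NH:6]=[CH2:2].C=[C:5]=[N:8]C.[CH4:1]`, C1-H6 forms, while N6-H6 breaks, C2-N8 breaks and C1-C5 breaks. Three molecules result, methane among them, and the reacting atoms make a ring of six at the saddle point. In channel 1, written `C=[C:5](C)[N:8](C)[CH2:2][NH2:6]>>C[N:8]=[CH2:2].C=[C:5](C)[NH2:6]`, C5-N6 forms, while N8-C5 breaks and C2-N6 breaks. Two molecules result, and the ring of reacting atoms counts four.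

What would one say from the structures alone? The forecaster reasoned that in channel 1 each breaking bond would be helped by a lone pair on a neighbouring nitrogen. It reasoned that the lone pair on N8 would push toward C2 as the amine leaves, and that the lone pair on N6 would serve as the attacking group at C5. For channel 2 the forecaster argued that expelling a methyl group as methane would have no such help at the departing carbon. It thought that the carbon-carbon bond should need to be cleaved a great deal before the new bond to hydrogen could repay anything. The forecaster expected that channel 1 would have the lower barrier, with a wide gap.

What has to be known next is the geometry at each saddle point. For channel 2 the calculation gives lengths of 1.55 Å for C1-H6 and 1.18 Å for N6-H6 and 2.17 Å for C2-N8 and 2.35 Å for C1-C5 at the transition state of channel 2. To ask how far each bond has come, a definition is needed: by bond order is meant the Wiberg bond order in the IAO basis, by charge the IAO charge, at B3LYP-D3(BJ)/def2-SVP on the data set's geometries. On the two heavy-atom cleavages: C2-N8 and C1-C5 are about equally far along at the transition state of channel 2. On the hydrogen transfer set beside them: at the transition state of channel 2, C1-H6 is less advanced than C1-C5, and at the transition state of channel 2, N6-H6 is less advanced than C1-C5. The departing methyl carbon appears as C1 with a charge of -0.66 e at the transition state of channel 2.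

For channel 1 the calculation gives lengths of 1.60 Å for C5-N6 and 1.84 Å for N8-C5 and 1.55 Å for C2-N6 at the transition state of channel 1. On the bonds at the exchanging nitrogen: at the transition state of channel 1, C5-N6 is further along than C2-N6. On the two breaking bonds: at the transition state of channel 1, N8-C5 is further along than C2-N6. Where do the two saddle points stand between their sides? The calculation finds that the transition state is central in both channels. Does the shared methylene carbon tell them apart? Here the charge on C2 at the transition state of channel 1, -0.03 e, and that at the transition state of channel 2, -0.04 e, are about the same.

Now the heights, and a convention for them: energies are given in electronic energy at B3LYP-D3/TZVP in the gas phase, unless something else is named, and a barrier is counted from the reactant as the data set optimised it on its own. The energies are the RGD1 data set's own, at B3LYP-D3/TZVP; the set assigned each saddle point to its reaction with a trained classifier and reports no path followed from any of them at a DFT level; bond orders and charges are ours, at B3LYP-D3(BJ)/def2-SVP on the data set's geometries. On which barrier lies below the other: the blind forecast that channel 1 would have the lower barrier holds: the barrier in electronic energy at B3LYP-D3/TZVP in the gas phase (above the reactant as the data set optimised it on its own) on channel 1, 69.5 kcal/mol, is lower than that on channel 2, 94.2 kcal/mol. The calculation finds that the barrier in electronic energy at B3LYP-D3/TZVP in the gas phase (above the reactant as the data set optimised it on its own) of channel 2 lies 24.7 kcal/mol above that of channel 1. On the size of that gap: the blind forecast of 45.0 kcal/mol for the gap by which channel 1 would lie below the other, both barriers taken in electronic energy at B3LYP-D3/TZVP in the gas phase (above the reactant as the data set optimised it on its own), came out 20.3 kcal/mol too large. What does each product side cost? By the calculation, the reaction energy in electronic energy at B3LYP-D3/TZVP in the gas phase (between the molecules of the two sides, each as the data set optimised it on its own) on channel 1, 11.5 kcal/mol, is lower than that on channel 2, 36.2 kcal/mol. The verdict of the calculation: channel 1 is favoured over channel 2, of the channels that the data set holds from this reactant.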